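Let us start with the groups on and next to the reacting atoms, as you can read them from the drawing: `C/[N:6]=[N+:2](\C)[N-:1]C(=O)C(F)(F)F.C[CH:3]=[CH2:9]>>C[N:6]1[N:2](C)[N:1](C(=O)C(F)(F)F)[CH2:9][C@H:3]1C`. The step drawn here, read from left to right, is a 1,3-dipolar cycloaddition of an azimine to an alkene. What do you see along the three nitrogens of `C/[N:6]=[N+:2](\C)[N-:1]C(=O)C(F)(F)F`? N6 carries a methyl group and is drawn with a double bond to N2. N2, the middle atom, carries a second methyl group and a formal positive charge. N1, at the other end, carries a formal negative charge and a trifluoroacetyl group, bonded through its carbonyl carbon. And the alkene `[CH2:9]=[CH:3]C`? This is propene: C3 bears a methyl group and one hydrogen, and C9 is the methylene end. Which bonds change? N6-C3 forms at the methyl-bearing carbon, and N1-C9 forms at the methylene end. N6-N2 drops to a single bond, and C3-C9 drops to a single bond. What do you get? The product `C[C@@H:3]1[CH2:9][N:1](C(=O)C(F)(F)F)[N:2](C)[N:6]1C` is a ring of five atoms, in the order N6, N2, N1, C9, C3, with no formal charges, and C3 is a stereocentre. The level is B3LYP-D3(BJ)/def2-SVP throughout, and the kind of energy is electronic; each barrier stands above the separated molecules; nothing was optimised in a solvent model: the gas-phase geometries are kept, and the energy in such a model is computed on them as they are. The path computed for this step runs through the endo saddle point. From the gas phase to a conductor-like polarizable continuum model of acetonitrile this step's barrier goes from 6.2 kcal/mol to 11.3 kcal/mol, and the shift is +5.1 kcal/mol. Across the 203 steps counted in this class, the shifts centre on a median of +4.1 kcal/mol, with eight of ten inside +1.7 kcal/mol to +6.3 kcal/mol; this step is one of the counted; it lies within that span. Should a further step of the class come up, the barrier in the conductor-like model of acetonitrile is estimated as the one in the gas phase plus 4.1 kcal/mol; the margin on that is 2.4 kcal/mol (so far does the span reach from its median); that margin is on the change of medium alone; with 2.4 kcal/mol of margin on 4.1 kcal/mol, eight cases of ten share the sign of the shift, while its size runs from +1.7 kcal/mol to +6.3 kcal/mol. Taking this step as the case, 6.2 kcal/mol plus 4.1 kcal/mol is 10.3 kcal/mol, while the conductor-like model of acetonitrile gives 11.3 kcal/mol, so that 1.0 kcal/mol lies between the two, inside the margin; the barrier in the gas phase, left as it is, lies 5.1 kcal/mol from the value computed in the conductor-like model of acetonitrile. B3LYP-D3(BJ)/def2-SVP puts this step's gas-phase barrier too low: on the same geometries ωB97M-V/def2-TZVP gives 15.0 kcal/mol.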